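`C[C:3]#[N+:4][O-:1].N#CC[N:9]=[CH2:8]>>C[C:3]1=[N:4][O:1][CH2:8][N:9]1CC#N`

`C[C:3]#[N+:4][O-:1].FC(F)(F)[N:9]=[CH2:8]>>C[C:3]1=[N:4][O:1][CH2:8][N:9]1C(F)(F)F`

Each of the two reactions drawn here, read from left to right, is a 1,3-dipolar cycloaddition of a nitrile oxide to an imine.

The one change between the two structures is the group on N9: a cyanomethyl group in the cyanomethyl member, a trifluoromethyl group in the trifluoromethyl member. The cyanomethyl group joins N9 through a methylene carbon that carries the cyano group. The trifluoromethyl group joins N9 through a carbon that carries three fluorines. Both members use the same nitrile oxide, with a methyl group on C3, a triple bond C3-N4, a positive charge on N4 and a negative charge on O1. The other molecule in each member is an imine, with a methylene end, C8, double-bonded to N9. Two bonds form: C3-N9 joins the nitrile carbon to the imine nitrogen, and O1-C8 joins the oxide oxygen to the methylene carbon. C3-N4 drops to a double bond and N9-C8 drops to a single bond. No bond breaks as drawn. The changed group sits directly on a reacting atom, N9, which takes on the new bond to C3. Each product is a neutral five-membered ring running C3, N4, O1, C8, N9 and back to C3, with the methyl group on C3 and the member's own group on N9.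

One set of geometries, from B3LYP-D3(BJ)/def2-SVP, serves both levels; all barriers here are electronic energies in the gas phase; both members' barriers are counted from the separated molecules; two barriers that lie 1.0 kcal/mol or less apart count as too close to call.

The barriers at B3LYP/def2-SVP are 12.5 kcal/mol for the cyanomethyl member and 10.9 kcal/mol for the trifluoromethyl member; between the two lies a gap of 1.6 kcal/mol, the trifluoromethyl member being the lower.

The cyanomethyl member's barrier stands at 5.8 kcal/mol and the trifluoromethyl member's at 5.0 kcal/mol at B3LYP-D3(BJ)/def2-SVP: 0.8 kcal/mol apart, and so too close to call.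

Set against B3LYP/def2-SVP, B3LYP-D3(BJ)/def2-SVP moves the cyanomethyl member's barrier by -6.7 kcal/mol and the trifluoromethyl member's by -5.9 kcal/mol; taken as the trifluoromethyl member's barrier less the cyanomethyl member's, the gap is -1.6 kcal/mol at B3LYP/def2-SVP and -0.8 kcal/mol at B3LYP-D3(BJ)/def2-SVP, a move of 0.8 kcal/mol.

Over 70 counted pairs, made of 61 reactions of this class, by size, the median move is 7.5 kcal/mol for a barrier and 1.1 kcal/mol for a gap, and eight gaps of ten move by 1.8 kcal/mol or less; the order that is called at B3LYP/def2-SVP, in 50 pairs, stands at B3LYP-D3(BJ)/def2-SVP in 47, is turned round in none and is too close to call in 3; this pair is among those counted.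

Turning to a further pair of the class, take the gap at B3LYP/def2-SVP as the estimate of the gap at B3LYP-D3(BJ)/def2-SVP, usually to within 1.8 kcal/mol; against a gap's 1.1 kcal/mol, a barrier's own median move is 7.5 kcal/mol: twice as much or more; none of these numbers says how accurate either level is.

The gap of this pair moves by 0.8 kcal/mol, which lies within the 1.8 kcal/mol that covers eight cases of ten; the order of the two is called at B3LYP/def2-SVP and too close to call at B3LYP-D3(BJ)/def2-SVP.

How often such an estimate holds was counted on some computed cases of the class; for further cases it may hold less often.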